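`CC[C:2]1=[CH:3][CH:9]=[CH:6]C1.C1COC([CH:8]=[O:5])O1`

What else changes along with the barrier when the group on C2 of this diene is swapped?

Let us take that slowly, starting with the one position that varies: the group on C2. Five groups are tried there: ethyl, methoxycarbonyl, methyl, methoxy and chloro. Everything else in the reaction stays as it is, so one member can stand for the rest when we read the bonds. Here is the ethyl member as drawn: `CC[C:2]1=[CH:3][CH:9]=[CH:6]C1.C1COC([CH:8]=[O:5])O1>>CC[C@:2]12C[C@H:6]([CH:9]=[CH:3]1)[C@H:8](C1OCCO1)[O:5]2`. All five members carry the same labels on their reacting atoms.

Begin with the two molecules. The diene `CC[C:2]1=[CH:3][CH:9]=[CH:6]C1` is a ring of five carbon atoms, with its double bonds at C3-C2 and C6-C9. The aldehyde `[O:5]=[CH:8]C1OCCO1` brings the double bond C8-O5, and C8 also bears a ring of five atoms with two oxygens in it. That aldehyde is the same molecule in every member.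

Now follow the atoms. Two bonds form: C6-C8 and C2-O5. Both form in the same step, and the reacting atoms make a ring of six atoms at the transition state: C2, C3, C9, C6, C8 and O5. As drawn, C3-C2, C6-C9 and C8-O5 each drop to a single bond, and C9-C3 rises to a double bond. In the product `CC[C@@:2]12[CH:3]=[CH:9][C@@H:6](C1)[C@H:8](C1OCCO1)[O:5]2`, C2 and C8 are joined through O5, C6 is bound to C8, and the ring methylene bridges C2 and C6.

So what differs between the members? Only the group on C2, and C2 is itself a reacting atom: it is the end of the diene that takes up O5. The varied group therefore sits directly on one end of a forming bond, while C6, at the other end of the diene, carries a hydrogen in every member.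

We can sort the five by the atom that joins the group to C2. In the methyl member `CC1=CC=CC1` and in the ethyl member, that atom is a saturated carbon. In the methoxycarbonyl member `COC(=O)C1=CC=CC1`, it is a carbon with a carbon-oxygen double bond of its own. In the methoxy member `COC1=CC=CC1`, it is an oxygen, and in the chloro member `ClC1=CC=CC1`, a chlorine.

Now for your question, and we need the climb itself. To keep the numbers straight: energies are given in electronic energy at ωB97M-V/def2-TZVP//B3LYP-D3(BJ)/def2-SVP in the gas phase and a barrier is counted from the separated molecules, unless something else is named. How high is the climb for each group? In rising order of the barrier in electronic energy above the separated molecules at ωB97M-V/def2-TZVP//B3LYP-D3(BJ)/def2-SVP in the gas phase: the methoxy member, 7.2 kcal/mol; the methyl member, 10.4 kcal/mol, and the ethyl member, 10.7 kcal/mol, about the same; the chloro member, 13.2 kcal/mol; the methoxycarbonyl member, 16.0 kcal/mol.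

With those in view, we take one other quantity at a time. The forming bond at the varied carbon comes next. How long is C2-O5 at the saddle point? In rising order of the length of C2-O5 at the transition state: the methoxycarbonyl member, 2.18 Å; the chloro member, 2.22 Å, and the ethyl member, 2.22 Å, and the methyl member, 2.23 Å, about the same; the methoxy member, 2.32 Å.

Does that distance go along with the barrier?

Among the five members, in every pair that differs in both, the lower barrier in electronic energy above the separated molecules at ωB97M-V/def2-TZVP//B3LYP-D3(BJ)/def2-SVP in the gas phase goes with the longer C2-O5 distance at the transition state; in two further pairs the barrier differs though that distance does not.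

Next, look at the atom C2 itself. The charges are IAO charges and the bond orders are of Wiberg's kind, in the IAO basis, at B3LYP-D3(BJ)/def2-SVP. What charge does C2 carry at the transition state? In rising order of the charge on C2 at the transition state: the methoxycarbonyl member, 0.08 e, and the chloro member, 0.09 e, about the same; the ethyl member, 0.15 e, and the methyl member, 0.15 e, about the same; the methoxy member, 0.32 e.

Does that charge go along with the barrier?

Among the five members, in every pair that differs in both, the lower barrier in electronic energy above the separated molecules at ωB97M-V/def2-TZVP//B3LYP-D3(BJ)/def2-SVP in the gas phase goes with the more positive charge on C2 at the transition state; in one further pair the barrier differs though that charge does not.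

The oxygen O5 carries a charge as well: the methoxy case has -0.56 e on O5 at the transition state of the methoxy member, and the methoxycarbonyl case has -0.50 e on O5 at the transition state of the methoxycarbonyl member.

Now the two forming bonds, compared with each other. Which of them has come further? C6-C8 is further along than C2-O5 at the transition state of the methoxy member, and C6-C8 is further along than C2-O5 at the transition state of the methoxycarbonyl member. How evenly do the bonds change across all five? In rising order of the synchronicity at the transition state: the methoxy member, 0.53; the chloro member, 0.64, and the ethyl member, 0.66, and the methyl member, 0.66, and the methoxycarbonyl member, 0.68, about the same.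

How far have the two forming bonds come in those same two cases? For the methoxy case, on average the two forming bonds stand at 37% of their change in bond order at the transition state of the methoxy member, and the transition state of the methoxy member is early. For the methoxycarbonyl case, on average the two forming bonds stand at 44% of their change in bond order at the transition state of the methoxycarbonyl member, and the transition state of the methoxycarbonyl member is central.

One quantity remains, and it belongs to the whole reaction, from the separate molecules to the product. The methoxy case stands at a reaction energy of -18.8 kcal/mol in electronic energy between the separate, relaxed molecules of the two sides at ωB97M-V/def2-TZVP//B3LYP-D3(BJ)/def2-SVP in the gas phase for the methoxy member. For the ethyl group, the calculation has a reaction energy of -18.6 kcal/mol in electronic energy between the separate, relaxed molecules of the two sides at ωB97M-V/def2-TZVP//B3LYP-D3(BJ)/def2-SVP in the gas phase for the ethyl member. With the methyl group comes a reaction energy of -18.3 kcal/mol in electronic energy between the separate, relaxed molecules of the two sides at ωB97M-V/def2-TZVP//B3LYP-D3(BJ)/def2-SVP in the gas phase for the methyl member. The chloro group brings a reaction energy of -17.4 kcal/mol in electronic energy between the separate, relaxed molecules of the two sides at ωB97M-V/def2-TZVP//B3LYP-D3(BJ)/def2-SVP in the gas phase for the chloro member. The methoxycarbonyl group gives a reaction energy of -11.3 kcal/mol in electronic energy between the separate, relaxed molecules of the two sides at ωB97M-V/def2-TZVP//B3LYP-D3(BJ)/def2-SVP in the gas phase for the methoxycarbonyl member.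

Does the reaction energy go along with the barrier here?

Among the five members, in every pair that differs in both, the lower barrier in electronic energy above the separated molecules at ωB97M-V/def2-TZVP//B3LYP-D3(BJ)/def2-SVP in the gas phase goes with the lower reaction energy between the separate, relaxed molecules of the two sides; in three further pairs the barrier differs though the reaction energy does not.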